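Trust nothing but the drawing. Begin at the reactant end of the path, with the reaction as drawn: `[H]/N=[CH:6]\C.C=[CH:7][O:9]C>>C[OH:9].[H]/N=[C:6](\C)[CH:7]=C`. In the left-hand molecule, C6 carries H6 and a methyl group and is doubly bonded to nitrogen. In the right-hand molecule, C7 is doubly bonded to a methylene end and singly bonded to O9, and O9 carries a methyl group. Four bonds have to change: C7-C6 forms, O9-H6 forms, C6-H6 breaks and C7-O9 breaks. H6 therefore has to pass from C6 to O9, and C7 has to exchange O9 for C6. On the right of the arrow, O9 holds its methyl group and the former H6, while C6 holds C7, and C7 keeps its double bond to the methylene end. The ring of four atoms that the reacting atoms form at the transition state holds C6, H6, O9 and C7. What stays open is where that transition state lies and whether the bonds change together or one after the other.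

Terms come next, for anyone who checks: barriers are counted from the complex of the two partners; unless something else is named they are given in electronic energy, in the gas phase, at B3LYP-D3(BJ)/def2-SVP. Also, the charges are IAO charges and the bond orders are of Wiberg's kind, in the IAO basis.

Take H6, the atom that has to change partners: what do C6-H6 and O9-H6 measure on the way, and what do C7-C6 and C7-O9 measure? 24% into the stretch of the path in which the bonds change, the electronic energy at B3LYP-D3(BJ)/def2-SVP in the gas phase stands at 61.2 kcal/mol above the complex of the two partners; C7-C6 is 2.15 Å long (bond order 0.13), O9-H6 is 1.49 Å long (0.11), C6-H6 is 1.15 Å long (0.74), C7-O9 is 1.51 Å long (0.91).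

Where does the transition state lie? The transition state comes at 43% of the stretch of the path in which the bonds change. How far have the bond changes come there? Judged by how far the bond changes have come at the transition state, 57% on average (under 40% early, over 60% late), the transition state is central; the per cent of the stretch says where it lies on the way, which is another measure. How high does it stand? The calculation gives a barrier of 91.2 kcal/mol in electronic energy above the complex of the two partners at B3LYP-D3(BJ)/def2-SVP in the gas phase. A recomputation yields a barrier of 93.6 kcal/mol in electronic energy above the complex of the two partners at ωB97M-V/def2-TZVP//B3LYP-D3(BJ)/def2-SVP in the gas phase. Does O9-H6 stand ahead of C7-C6 at that saddle point? O9-H6 is further along than C7-C6 at the transition state. And C6-H6 against O9-H6? At the transition state, C6-H6 and O9-H6 are about equally far along. And is C7-O9 level with C7-C6? At the transition state, C7-C6 and C7-O9 are about equally far along. The path has a single stage.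

Now to C7-O9, the bond that has to break, and C7-C6, the bond that has to form: where do they stand past the transition state? 76% into the stretch of the path in which the bonds change, the electronic energy at B3LYP-D3(BJ)/def2-SVP in the gas phase stands at 70.6 kcal/mol above the complex of the two partners; C7-C6 is 1.87 Å long (bond order 0.80), O9-H6 is 0.97 Å long (0.80), C6-H6 is 2.04 Å long (0.03), C7-O9 is 1.75 Å long (0.37). The point at 76% of that stretch is not the path's end: its energy stands 82.8 kcal/mol above the minimum at the product end of the path. The step comes out with a reaction energy in electronic energy between the minima at the two ends of the path at B3LYP-D3(BJ)/def2-SVP in the gas phase that comes to -12.2 kcal/mol.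

Do the bonds change together or one after the other? Along the path C6-H6 changes before C7-O9, and along the path O9-H6 changes before C7-O9.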